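`[Pd+:3]<-1(<-[CH2:2]=[CH2:1]1)([c:4]1c(c(c(Cl)c2C(=O)N(C(=O)c21)c1ccncc1)Cl)Cl)(<-[P:6](C)(C)C)<-[P:5](C)(C)C`

Next to the metal, Pd3, you find the aryl carbon C4, the alkene carbons C1 and C2, and the phosphorus atoms P5 and P6. On one side of C4 the aryl ring runs through a row of carbons, each bearing chlorine, and on the other side it meets a fused five-membered imide ring, whose nitrogen holds a pyridine ring. Here is the step: `[Pd+:3]<-1(<-[CH2:2]=[CH2:1]1)([c:4]1c(c(c(Cl)c2C(=O)N(C(=O)c21)c1ccncc1)Cl)Cl)(<-[P:6](C)(C)C)<-[P:5](C)(C)C>>[Pd+:3]1(<-[P:5](C)(C)C)(<-[P:6](C)(C)C)<-[c:4]2([CH2:2][CH2:1]1)c(Cl)c(c(Cl)c1C(N(c3ccncc3)C(=O)c12)=O)Cl`. The step is the shift of an aryl carbon from cationic palladium to a bound alkene. Which atoms take part? In the drawing C4-C2 forms while Pd3-C2 breaks, Pd3-C4 loosens, C1-C2 drops from a double to a single bond and Pd3-C1 turns from a dative into a plain single bond. In the end drawing, Pd3, C1, C2 and C4 form a four-membered ring. The origin of energies and structures is OrbMol v2, which is a neural network potential.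

What does the drawing leave open? Start with the groups on phosphorus: what are they? The ligands on Pd3 at the start include two trimethylphosphine ligands. What charge does the whole complex bear? The whole holds one positive charge, with no counterion. Where does the alkene lie? At the start the alkene already lies in the plane of the other ligands, and the cost of turning it from an upright form is not counted. What stands across the metal from what? At the start C4 stands across Pd3 from P6, at the end C1 from P5, and no rearranged form was computed. And what becomes of C4? C4 stays on Pd3 at the end in a looser hold, drawn as an arrow.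

Now read the shape point by point, and follow the carbons first. C4-C2 is 2.63 Å in the reactant form, 1.96 Å in the transition structure and 1.51 Å in the product form. C1-C2 is 1.35 Å in the reactant form, 1.43 Å at the saddle point and 1.52 Å in the product form. Then turn to the metal and its carbon neighbours. In the reactant form Pd3-C4 is 2.05 Å, at the transition state 2.17 Å. Pd3-C2 is 2.39 Å in the reactant form, 2.38 Å at the saddle and 2.78 Å in the product form. At the transition state Pd3-C1 is 2.10 Å, in the product form 2.06 Å. Last come the phosphorus atoms. Pd3-P6 runs from 2.39 Å in the reactant form to 2.29 Å in the transition state and to 2.24 Å in the product form. Pd3-P5 measures 2.34 Å at the saddle point, against 2.29 Å in the reactant form and 2.42 Å in the product form.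

OrbMol v2 imitates ωB97M-V/def2-TZVPD, and a small network taught at that level on similar steps corrected its electronic energies. What, then, does the climb cost you? Barriers count from the starting minimum, in gas-phase electronic energy. The step asks an activation barrier of 11.8 kcal/mol. The barrier comes from one initial conformer. The end lies 7.9 kcal/mol below the start. The other steps of the cycle were not computed.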